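Let us begin at the reactant end of the path and put the molecule on the board as drawn: `C/[CH:6]=[O+:3]/[BH3-:1]`. We follow the chain of atoms. B1 carries three hydrogens, one of them named H1, and a formal negative charge. B1 is bonded to O3, and O3 carries the formal positive charge. O3 is joined by a double bond to C6, and C6 bears one hydrogen and a methyl group. With both sides in view, the whole step is `C/[CH:6]=[O+:3]/[BH3-:1]>>C[CH2:6][O:3][BH2:1]`.

The step drawn here, read from left to right, is a hydride shift from boron to carbon in the Lewis adduct of a borane and a carbonyl compound.

Let us read across the arrow atom by atom. H1-C6 forms and B1-H1 breaks, in the same step. That is one bond made and one bond lost, and H1 is the atom that changes partners. On the right-hand side C6-O3 drops to a single bond. C6 now bears the former H1, a second hydrogen and the methyl group. O3 stands between C6 and B1, B1 keeps two hydrogens, and the drawing shows no formal charge on any atom.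

The drawings say nothing on energy, and that is what we turn to now. We start by fixing our terms on the board. The level is B3LYP-D3(BJ)/def2-SVP in the gas phase and the energies are given in electronic energy, unless something else is named; a barrier is counted from the minimum at the reactant end of the path, and the bond orders are of Wiberg's kind, in the IAO basis.

Where does the transition state lie? The transition state lies at 10% of the stretch of the path in which the bonds change. How high does it stand? The calculation gives a 15.9 kcal/mol barrier in electronic energy above the minimum at the reactant end of the path at B3LYP-D3(BJ)/def2-SVP in the gas phase. Beside it stands a 14.1 kcal/mol barrier in electronic energy above the minimum at the reactant end of the path at ωB97M-V/def2-TZVP//B3LYP-D3(BJ)/def2-SVP in the gas phase. And how far, in bond order, have the forming and breaking bonds come at the transition state? The two forming and breaking bonds have made 9% of their change in bond order at the transition state, on average: by that measure (under 40% early, over 60% late) it is early; where it lies on the way, in per cent of the stretch, is another measure. The path runs in one stage.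

Now we keep our eyes on H1 and its two partners, B1 and C6. At 50% of the stretch of the path in which the bonds change the electronic energy at B3LYP-D3(BJ)/def2-SVP in the gas phase is 1.2 kcal/mol above the minimum at the reactant end of the path, with H1-C6 at 1.30 Å (bond order 0.55), B1-H1 at 1.43 Å (0.34). We stay with B1-H1 and H1-C6 for one more look. At 97% of that stretch the energy is -13.9 kcal/mol, with H1-C6 at 1.12 Å (bond order 0.88), B1-H1 at 1.98 Å (0.05).

At 97% of that stretch the path is not yet at its end: the energy there lies 23.5 kcal/mol above the minimum at the product end of the path. For the whole step we have a -37.4 kcal/mol reaction energy in electronic energy between the minima at the two ends of the path at B3LYP-D3(BJ)/def2-SVP in the gas phase.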